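We write the step on the board and read the bonds before anything else. `CC(=O)[NH:1][C@@H](C[C:5](c1ccco1)=[O:8])c1ccccc1.[IrH+:4]1<-2<-3<-4<-5(<-[NH:6](CC[O:2]1)C)<-[c]1(C)[c]5(C)[c-]2(C)[c]4([c]31C)C>>CC(=O)[NH:1][C@@H](C[C@H:5](c1ccco1)[OH:8])c1ccccc1.[Ir+:4]<-1<-2<-3<-45([N:6](CC[O:2]5)C)<-[c]5([c]4([c]3(C)[c]2([c-]15C)C)C)C`. In the drawing C5-H4 and O8-H6 form, and Ir4-H4 and N6-H6 break. The drawing shows a transfer of two hydrogens, one from iridium and one from nitrogen, to a carbonyl group.

The ketone carries a furan ring on C5, and a methylene joins C5 to the carbon that bears a phenyl group and an acetamide nitrogen, which holds H1. The neural network potential OrbMol v2 provided the coordinates and energies. The ligands of Ir4 at the start include pentamethylcyclopentadienyl and an amino alkoxide. On the metal side, H4 sits on Ir4, while N6 carries H6 and a methyl group, and an ethylene chain ties N6 to O2. The charges drawn on the metal and on its ring cancel, and the complex is neutral. At the start and at the end the two molecules form a single complex. In the end drawing, C5 holds the former H4, the furan ring and the hydroxyl group O8-H6, and it is now a stereocentre alongside the one already on the chain.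

The drawing leaves us some questions. Which ring of the ketone lies against which ring of the complex? In the arrangement computed, the aromatic ring on C5 faces the ring ligand of Ir4. Do the hydrogens travel in step, and how far along is each at the top of the barrier? At the saddle point the hydride lies nearer to carbon than to the metal but still bridges both, and the proton is on the move. Does H1 stay by O2 through the step? We come back to that.

Now we walk the shape through its points, taking the links that break. In the starting form Ir4-H4 is 1.60 Å, at the top of the barrier 1.94 Å. N6-H6 runs from 1.02 Å in the starting form to 1.17 Å at the top of the barrier. Then we turn to the links that form. C5-H4 runs from 1.23 Å at the top of the barrier to 1.09 Å in the final form. O8-H6 is 0.97 Å in the final form. No length is given for O8-H6 at the saddle, where the method is less certain. The carbonyl and the chelate deserve a look too. O8-C5 measures 1.32 Å at the top of the barrier, against 1.22 Å in the starting form and 1.42 Å in the final form. Ir4-N6 moves from 2.17 Å in the starting form to 2.10 Å at the top of the barrier and to 1.92 Å in the final form. In the starting form Ir4-O2 is 2.08 Å, at the top of the barrier 2.03 Å, in the final form 2.01 Å. We add the angles at the moving hydrogens. The angle Ir4-H4-C5 is 147° at the top of the barrier, and the angle N6-H6-O8 is 168° at the top of the barrier. Our question on the amide hydrogen gets its answer here. At the top of the barrier the distance H1···O2 measures 1.8 Å; it is 1.9 Å in the starting form and 1.9 Å in the final form.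

We turn to the energies. OrbMol v2 imitates ωB97M-V/def2-TZVPD; a small network trained at this level on similar steps corrected the electronic energies. Zero-point energy is not part of the electronic energies, while a hydrogen moves in this step. Energies are gas-phase electronic energy, measured from the starting form. On that scale we write a 26.1 kcal/mol barrier on the board. The barrier is counted from one arrangement and conformer of the partners, and a lower one may exist. The second minimum sits 5.8 kcal/mol above the first, and that leaves an activation barrier of 20.3 kcal/mol for the way back. Just this one step of the cycle was calculated.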